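Let us put the step on the board and read it slowly: `c1cc([CH2:3][C:2][Cl:8])co1>>c1cc(/[CH:3]=[CH:2]\[Cl:8])co1`. On the left of the drawing there is a five-membered ring with one oxygen in it, a furan ring. A side chain of two carbons hangs on that ring. The carbon attached to the ring is C3. It carries two hydrogens, and we call the one that moves H3. Next to C3 stands C2, the outer carbon of the chain. As drawn, C2 has two neighbours, C3 and Cl8, and it carries no hydrogen at all. Cl8 stands on C2 on both sides of the arrow. The ring stands on C3 on both sides of the arrow as well, and none of its atoms has a label.

On the right, C3 keeps the ring and one hydrogen, and C2 carries Cl8 and the former H3. As drawn, from left to right, this step is a 1,2-shift of hydrogen in a singlet carbene. Reading the two sides against each other, we see that H3-C3 breaks, H3-C2 forms, and C3-C2 rises to a double bond. Two carbons and one hydrogen travelling between them: that is what we follow along the path, from the reactant end to the product end.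

We fix our terms now. The setting, unless another is named: electronic energy, B3LYP-D3(BJ)/def2-SVP, the gas phase, with a barrier measured from the minimum at the reactant end of the path. By bond order is meant the Wiberg bond order in the IAO basis.

We start with H3 and its two carbons, C3 and C2: the point at 2% of the stretch of the path in which the bonds change has an electronic energy at B3LYP-D3(BJ)/def2-SVP in the gas phase of 2.0 kcal/mol above the minimum at the reactant end of the path, with 1.91 Å for H3-C2 (bond order 0.08), 1.13 Å for H3-C3 (0.83). H3 stays our atom to watch.

Where does the transition state lie? The transition state is reached at 49% of the stretch of the path in which the bonds change. And how far have the bond changes come there? Judged by how far the bond changes have come at the transition state, 38% on average (under 40% early, over 60% late), the transition state is early; the per cent of the stretch says where it lies on the way, which is another measure.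

How high is the climb to it? It comes out in the calculation as a barrier of 6.6 kcal/mol at B3LYP-D3(BJ)/def2-SVP in the gas phase, in electronic energy, above the minimum at the reactant end of the path. Right beside it we place a barrier of 7.5 kcal/mol at ωB97M-V/def2-TZVP//B3LYP-D3(BJ)/def2-SVP in the gas phase, in electronic energy, above the minimum at the reactant end of the path. Along the path the bonds change in one stage.

Next we look at H3, C2 and C3 once again: the point at 95% of the stretch of the path in which the bonds change has an electronic energy at B3LYP-D3(BJ)/def2-SVP in the gas phase of 22.8 kcal/mol below the minimum at the reactant end of the path, with 1.14 Å for H3-C2 (bond order 0.88), 1.73 Å for H3-C3 (0.05). The path goes on beyond the point at 95% of that stretch: the energy there is still 43.3 kcal/mol above the minimum at the product end of the path. For the whole step the calculation gives a reaction energy of -66.1 kcal/mol at B3LYP-D3(BJ)/def2-SVP in the gas phase, in electronic energy, between the minima at the two ends of the path.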